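What happens to the barrier of this ring closure when the acetyl group on the diene gives way to a bromine atom?

Start from the drawing, because everything here can be read from it before any energy comes in. The acetyl member runs as `CC(=O)[C:6]([CH:5]=[CH2:1])=[CH2:7].N#Cc1cccc([CH:9]=[O:8])c1>>CC(=O)[C:6]1=[CH:5][CH2:1][C@@H:9](c2cccc(C#N)c2)[O:8][CH2:7]1`, and the bromo member runs as `Br[C:6]([CH:5]=[CH2:1])=[CH2:7].N#Cc1cccc([CH:9]=[O:8])c1>>N#Cc1cccc([C@H:9]2[CH2:1][CH:5]=[C:6](Br)[CH2:7][O:8]2)c1`. The two dienes are `CC(=O)[C:6]([CH:5]=[CH2:1])=[CH2:7]` and `Br[C:6]([CH:5]=[CH2:1])=[CH2:7]`, and their shared partner is the aldehyde `N#Cc1cccc([CH:9]=[O:8])c1`. C9 carries one hydrogen and an aryl ring with a cyano group, and O8 is the carbonyl oxygen. At the diene, C1 and C7 are the two methylene ends, and C5 and C6 lie between them. Two bonds form, C1-C9 and C7-O8, and the product holds a six-membered ring with one oxygen in it. In the drawn product C5-C6 rises to a double bond, while C1-C5, C6-C7 and C9-O8 drop to single bonds. The varied group stands on C6. C6 gains no new bond of its own, yet it is bonded to C7, which does. That is the one change: a group next to a reacting end, on an atom between the two ends of the new ring.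

Now the forecast made from these structures alone. The forecaster reasoned that the diene would supply electrons to the aldehyde, and that whatever raised its filled orbital should ease the reaction. The forecaster pictured positive character building over C5, C6 and C7, with the varied group at its centre. The forecaster argued that the acetyl group would pull electrons from that centre and from the filled orbital alike. It reasoned that the bromine atom would give lone-pair density to that centre and leave the filled orbital of the diene higher, but the first idea rests on a mistake: an allyl cation carries its charge on its ends, here C5 and C7, and a bromine on C6 cannot share it by resonance. The forecaster expected the bromo member to have the lower barrier, and it guessed a size for the gap between the two.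

Energies are given in electronic energy at ωB97M-V/def2-TZVP//B3LYP-D3(BJ)/def2-SVP in the gas phase and a barrier is counted from the separated molecules, unless something else is named. Each member's transition state is the exo one; the endo paths are not compared here. The blind forecast that the bromo member would have the lower barrier does not hold: the barrier in electronic energy above the separated molecules at ωB97M-V/def2-TZVP//B3LYP-D3(BJ)/def2-SVP in the gas phase for the acetyl member, 20.6 kcal/mol, is lower than that for the bromo member, 27.3 kcal/mol. On the size of the difference, the blind forecast of 3.0 kcal/mol for the gap by which the bromo member would lie below the other, both barriers taken in electronic energy above the separated molecules at ωB97M-V/def2-TZVP//B3LYP-D3(BJ)/def2-SVP in the gas phase, came out 9.7 kcal/mol too large. Read from the bromo member across to the acetyl member, the barrier in electronic energy above the separated molecules at ωB97M-V/def2-TZVP//B3LYP-D3(BJ)/def2-SVP in the gas phase of the acetyl member lies 6.7 kcal/mol below that of the bromo member.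

Now look at each transition state. The charges are IAO charges and the bond orders are of Wiberg's kind, in the IAO basis, at B3LYP-D3(BJ)/def2-SVP. C6 is bonded to C7. The bond to ask about next is C7-O8, then C1-C9 at the other end of the diene. C7-O8 and C1-C9 are about equally far along at the transition state of the acetyl member, and at the transition state of the bromo member, C7-O8 and C1-C9 are about equally far along. Bond by bond and atom by atom, the two members are about the same in the share of its change in bond order that C1-C9 has made, the share of its change in bond order that C7-O8 has made, the charge on C1, the charge on C7, the charge on C9 and the charge on O8, all at the transition state. Along the path, the transition state is central in both members.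

At the end of the step, with the ring closed, the reaction energy in electronic energy between the separate, relaxed molecules of the two sides at ωB97M-V/def2-TZVP//B3LYP-D3(BJ)/def2-SVP in the gas phase for the acetyl member, -30.6 kcal/mol, is lower than that for the bromo member, -26.4 kcal/mol. A second pair of barriers closes the comparison: the barrier in electronic energy above the separated molecules at B3LYP-D3(BJ)/def2-SVP in the gas phase for the acetyl member, 15.3 kcal/mol, is lower than that for the bromo member, 21.9 kcal/mol.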